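`O=[N+]([O-])/[CH:2]=[CH:9]/[CH:6]=[CH2:5].N#C[C:4]#[CH:1]>>N#C[C:4]1=[CH:1][C@H:2]([N+](=O)[O-])[CH:9]=[CH:6][CH2:5]1`

`CC/[CH:2]=[CH:9]/[CH:6]=[CH2:5].N#C[C:4]#[CH:1]>>CC[C@H:2]1[CH:9]=[CH:6][CH2:5][C:4](C#N)=[CH:1]1`

Read from left to right, both reactions drawn here are of one class: each is a Diels-Alder reaction with an alkyne as the dienophile.

Same in the nitro member and the ethyl member: the dienophile is the alkyne C1-C4, with a cyano group on C4 and a hydrogen on C1. The diene is a chain of four carbons in the order C5, C6, C9, C2, with double bonds C5-C6 and C9-C2 joined through the single bond C6-C9. C5 is a methylene end; C2 is the substituted end. Two bonds form, C5-C4 and C2-C1, and they close a six-membered ring of C1, C2, C9, C6, C5 and C4. Nothing breaks outright as drawn. C5-C6 and C9-C2 each drop to a single bond, C6-C9 rises to a double bond, and C4-C1 goes from triple to double. The one group that changes stands on C2: a nitro group in the nitro member, an ethyl group in the ethyl member. C2 is one of the atoms that takes on a new bond, so the group sits directly on a reacting atom. Each product is a six-membered ring with double bonds C4-C1 and C6-C9, a methylene at C5, the cyano group on C4, and C2 as a ring carbon carrying one hydrogen and the changed group.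

No lower barrier is named where the two lie within 1.0 kcal/mol; the numbers compared are barriers at B3LYP-D3(BJ)/def2-SVP in the gas phase; a barrier means, for both members, the height above the separated molecules; no structure is optimised anew for the other kind of energy: geometries and harmonic frequencies are those of B3LYP-D3(BJ)/def2-SVP; for the free energies every molecule counts as an ideal gas at 1 atm and 298.15 K; from two separated molecules a barrier in free energy also counts the free motion that is lost when the two move as one at the saddle point, which the electronic energy leaves out.

In electronic energy, the nitro member has a barrier of 15.0 kcal/mol and the ethyl member one of 13.4 kcal/mol: the ethyl member has the lower barrier, by 1.6 kcal/mol.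

In free energy the calculation gives 27.3 kcal/mol for the nitro member and 25.5 kcal/mol for the ethyl member; between the two lies a gap of 1.8 kcal/mol, the ethyl member being the lower.

With the change of the kind of energy the nitro member's barrier moves by +12.3 kcal/mol and the ethyl member's by +12.1 kcal/mol; taken as the ethyl member's barrier less the nitro member's, the gap is -1.6 kcal/mol in electronic energy and -1.8 kcal/mol in free energy, a move of 0.2 kcal/mol.

Taking the counted pairs of the class together, 215 pairs of 239 reactions, 12.5 kcal/mol is the median size of a barrier's move and 0.4 kcal/mol that of a gap's; eight of ten gaps move by 0.7 kcal/mol or less; taken over the 138 pairs whose gap is called in electronic energy: the same order in free energy in 126, the other order in none, too close to call in 12; this pair is among those counted.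

Should a further pair of this class come up, take the gap in electronic energy as the estimate of the gap in free energy, usually to within 0.7 kcal/mol; the barriers themselves move at least twice as far: 12.5 kcal/mol in the median against 0.4 kcal/mol; none of these numbers says how accurate the harmonic treatment is.

With 0.2 kcal/mol, the move of this pair's gap lies within the allowance of 0.7 kcal/mol; the ethyl member has the lower barrier in electronic energy and in free energy alike: the order holds.

How often such an estimate holds was counted on some computed cases of the class; for further cases it may hold less often.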